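Isopropyl member: `CC(C)/[N:3]=[CH:5]/[O:2][C:9](C)=O>>CC(C)[N:3]([C:9](C)=O)[CH:5]=[O:2]`. 4-acetylphenyl member: `CC(=O)c1ccc(/[N:3]=[CH:5]/[O:2][C:9](C)=O)cc1>>CC(=O)c1ccc([N:3]([C:9](C)=O)[CH:5]=[O:2])cc1`. The two reactions drawn here belong to one class: read from left to right, each is a Mumm rearrangement.

Same in both: the reacting core. C9 is the carbonyl carbon of an acetyl group, and in each reactant it is bonded to O2. O2 is bonded to C5, a carbon bearing one hydrogen, and C5 is double-bonded to N3. Each reactant therefore holds a chain of four reacting atoms, C9, O2, C5 and N3, with the varied group on the nitrogen end. In both reactions the acetyl group passes from oxygen to nitrogen: N3-C9 forms and O2-C9 breaks. C5-O2 rises to a double bond and C5-N3 drops to a single bond, so C5 ends up as a formyl carbon.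

The one group that differs sits directly on N3, an atom that takes on a new bond. In the isopropyl member, N3 carries an isopropyl group, attached through the carbon that bears two methyl groups and one hydrogen. In the 4-acetylphenyl member, N3 carries a benzene ring, attached through a ring carbon, and the ring has a second acetyl group para to N3. That ring acetyl takes no part in the bond changes as drawn. Each product has N3 bonded to three carbons: C9 of the acetyl group, C5 of the formyl group, and the attached carbon of the member's own group.

Which barrier is the lower is said only for gaps over 1.0 kcal/mol; both members' barriers are counted from the reactant at its lowest located minimum; each structure is optimised at B3LYP-D3(BJ)/def2-SVP, and the harmonic frequencies are computed on it at the same level; the numbers compared are barriers at B3LYP-D3(BJ)/def2-SVP in the gas phase; for the free energies every molecule counts as an ideal gas at 1 atm and 298.15 K. The barriers in electronic energy are 23.5 kcal/mol for the isopropyl member and 22.3 kcal/mol for the 4-acetylphenyl member: the two lie 1.2 kcal/mol apart, and the 4-acetylphenyl member has the lower barrier. In free energy the calculation gives 23.4 kcal/mol for the isopropyl member and 22.2 kcal/mol for the 4-acetylphenyl member: the 4-acetylphenyl member has the lower one, by 1.2 kcal/mol. The isopropyl member's barrier moves by -0.1 kcal/mol from electronic energy to free energy, the 4-acetylphenyl member's by -0.1 kcal/mol: taken as the 4-acetylphenyl member's barrier less the isopropyl member's, the gap is -1.2 kcal/mol before the change and after, no move to the tenth. For the 136 pairs counted in this class, which 109 reactions make up, the median size of a barrier's move is 0.2 kcal/mol, that of a gap's move 0.3 kcal/mol; 0.6 kcal/mol or less holds for eight of ten gaps; among the 70 pairs with a called gap in electronic energy the order is the same in free energy for 66, the other way round for none and too close to call for 4; this pair is among those counted. Turning to a further pair of the class, the estimate of the gap in free energy is the gap in electronic energy, to within 0.6 kcal/mol in eight cases of ten; against a gap's 0.3 kcal/mol, a barrier's own median move is 0.2 kcal/mol: no more; none of these numbers says how accurate the harmonic treatment is. The gap of this pair moves by 0.0 kcal/mol, which lies within the 0.6 kcal/mol of eight in ten; the order of the two holds, with the 4-acetylphenyl member the lower in electronic energy as in free energy.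

How often such an estimate holds was counted on some computed cases of the class; for further cases it may hold less often.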